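What barrier and what reaction energy does the calculation give for the step below at three levels of theory, and how far do the barriers differ from level to level?

The step is drawn as `COC[C:3]#[N+:5][N-:6]/[C:4](C)=[N:8]/C1CC1>>COC[c:3]1[n:5][n:6][c:4](C)[n:8]1C1CC1`. In the reactant, C3 carries a methoxymethyl group and is triply bonded to N5, which bears the formal positive charge. N6 bears the formal negative charge and is joined to C4. C4 carries a methyl group and a double bond to N8, and N8 carries a cyclopropyl group. C3 and N8 are the two ends of an open chain of five atoms, so joining them closes a ring. In the product, C3-N8 is the new bond, the five-membered ring holds C3, N5, N6, C4 and N8, the three substituents stay on their atoms, and the formal charges are gone. The step drawn here, read from left to right, is a ring closure of an N-imidoyl nitrile imine to a 4H-1,2,4-triazole.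

The saddle point and the minima on both sides were optimised at B3LYP-D3(BJ)/def2-SVP, and each other level is a single point on those geometries. Three questions are open. How high is the barrier at the geometry's own level? What do the two single points give for it? By how much does each of them shift it? Unless something else is named, barriers are counted from the reactant at its lowest located minimum and given in electronic energy, in the gas phase, at B3LYP-D3(BJ)/def2-SVP. The ring closure has a barrier that comes to 5.8 kcal/mol above the reactant at its lowest located minimum, in electronic energy at B3LYP-D3(BJ)/def2-SVP in the gas phase. The first single point yields a barrier that comes to 5.3 kcal/mol above the reactant at its lowest located minimum, in electronic energy at B3LYP-D3(BJ)/6-31G(d)//B3LYP-D3(BJ)/def2-SVP in the gas phase. The second single point returns a barrier that comes to 5.9 kcal/mol above the reactant at its lowest located minimum, in electronic energy at B3LYP-D3(BJ)/def2-TZVP//B3LYP-D3(BJ)/def2-SVP in the gas phase.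

Now the reaction energies, which compare the two ends of the step. The geometry's own level gives a reaction energy of -56.4 kcal/mol between the reactant and the product, each at its lowest located minimum, in electronic energy at B3LYP-D3(BJ)/def2-SVP in the gas phase. The first single point yields a reaction energy of -58.3 kcal/mol between the reactant and the product, each at its lowest located minimum, in electronic energy at B3LYP-D3(BJ)/6-31G(d)//B3LYP-D3(BJ)/def2-SVP in the gas phase. The second single point returns a reaction energy of -54.6 kcal/mol between the reactant and the product, each at its lowest located minimum, in electronic energy at B3LYP-D3(BJ)/def2-TZVP//B3LYP-D3(BJ)/def2-SVP in the gas phase.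

That leaves the shifts of the barrier, taken in the same order of levels. Going from B3LYP-D3(BJ)/def2-SVP to B3LYP-D3(BJ)/6-31G(d)//B3LYP-D3(BJ)/def2-SVP, in electronic energy in the gas phase, moves the barrier, counted from the reactant at its lowest located minimum, by 0.5 kcal/mol: the two values count as about the same. For the second single point, going from B3LYP-D3(BJ)/def2-SVP to B3LYP-D3(BJ)/def2-TZVP//B3LYP-D3(BJ)/def2-SVP, in electronic energy in the gas phase, moves the barrier, counted from the reactant at its lowest located minimum, by 0.1 kcal/mol: the two values count as about the same. Outside that comparison, for steps of this kind the more reliable ωB97M-V/def2-TZVP puts the reaction energy about 9 kcal/mol lower than B3LYP-D3(BJ)/def2-TZVP does, which would make it about -64 kcal/mol for this step.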